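A: Take `CO[C:1](=[CH2:4])[O:9][CH2:7]/[CH:3]=[CH:2]/C(F)F`. C1 carries a methoxy group, O9 and a double bond to the methylene end C4. O9 leads on to the methylene C7, C7 leads to C3, and C3 is double-bonded to C2, which bears the difluoromethyl group.

B: So the chain has C4 at one end and C2 at the other?

A: Yes. Read along it and you meet C4, C1, O9, C7, C3 and C2. Joining the two ends closes a ring of six atoms.

B: Which bonds have to change?

A: C4-C2 forms and O9-C7 breaks. C1-O9 rises to a double bond, and C7-C3 rises to a double bond. C4-C1 drops to a single bond, and C3-C2 drops to a single bond. The whole step is `CO[C:1](=[CH2:4])[O:9][CH2:7]/[CH:3]=[CH:2]/C(F)F>>CO[C:1]([CH2:4][C@H:2](C(F)F)[CH:3]=[CH2:7])=[O:9]`. In the product, C1 belongs to an ester group, and C2 holds the difluoromethyl group, C3 and C4.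

B: Then where is the fork?

A: In the shape alone. The same bonds change on both paths, and the six reacting atoms form a chair on one path and a boat on the other.

B: What would one expect from the structures?

A: The forecaster reasoned that the difluoromethyl group would take an open equatorial site in the chair. The forecaster mistakenly supposed that in the boat that group would be forced toward the flagpole region, but the flagpole sites are on C1 and C3, and the group stays pseudo-equatorial. The forecaster thought that the two ends of the boat would come into eclipsing contact. The oxygen substituents on C1 should add to that eclipsing. The forecaster judged that the difluoromethyl group would leave the preference unchanged. The forecaster expected that the chair path would have the lower barrier. It also guessed a definite figure for the gap between the two barriers.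

Unless something else is named, an energy here is an electronic energy at ωB97M-V/def2-TZVP on geometries from B3LYP-D3(BJ)/def2-SVP in the gas phase, and a barrier is counted from the reactant at its lowest located minimum. The blind forecast that the chair path would have the lower barrier holds: the barrier in electronic energy above the reactant at its lowest located minimum at ωB97M-V/def2-TZVP//B3LYP-D3(BJ)/def2-SVP in the gas phase on the boat path, 28.1 kcal/mol, is higher than that on the chair path, 24.9 kcal/mol. As to the size of the separation, the blind forecast of 5.0 kcal/mol for the gap by which the chair path would lie below the other, both barriers taken in electronic energy above the reactant at its lowest located minimum at ωB97M-V/def2-TZVP//B3LYP-D3(BJ)/def2-SVP in the gas phase, came out 1.8 kcal/mol too large, which counts as a hit.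

B: And the plain difference between the two barriers?

A: In the calculation, the barrier in electronic energy above the reactant at its lowest located minimum at ωB97M-V/def2-TZVP//B3LYP-D3(BJ)/def2-SVP in the gas phase of the boat path lies 3.2 kcal/mol above that of the chair path. Between these two, the chair path is favoured over the boat path, of the paths computed.

B: Is there a second set of barriers to place beside those?

A: There is: the barrier in electronic energy above the reactant at its lowest located minimum at B3LYP-D3(BJ)/def2-SVP in the gas phase on the chair path, 19.8 kcal/mol, is lower than that on the boat path, 23.0 kcal/mol.

B: And the far end of the reaction?

A: Both paths arrive at `C=C[C@H](CC(=O)OC)C(F)F`, and the reaction energy in electronic energy between the separate, relaxed molecules of the two sides at ωB97M-V/def2-TZVP//B3LYP-D3(BJ)/def2-SVP in the gas phase on the chair path, -36.9 kcal/mol, and that on the boat path, -36.9 kcal/mol, are about the same.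

B: Now the saddle points. What do the forming and breaking bonds look like there?

A: Bond orders are Wiberg bond orders in the IAO basis and charges are IAO charges, at B3LYP-D3(BJ)/def2-SVP. The chair path has lengths of 2.41 Å for C4-C2 and 1.81 Å for O9-C7 at the chair transition state. The boat path has lengths of 2.51 Å for C4-C2 and 1.85 Å for O9-C7 at the boat transition state.

B: How far along the path do they stand?

A: The transition state is early in both paths, and at the boat transition state, C4-C2 is less advanced than O9-C7.

B: Do the charges set the two paths apart?

A: The two paths are about the same in the charge on C4, the charge on O9, the charge on C7 and the charge on C2, all at the transition state.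

B: Does the C4-C2 distance at the transition state go along with the barrier?

A: In this pair the lower barrier in electronic energy above the reactant at its lowest located minimum at ωB97M-V/def2-TZVP//B3LYP-D3(BJ)/def2-SVP in the gas phase goes with the shorter C4-C2 distance at the transition state.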